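Two reactions, as drawn: `CCC(=O)C(C)(C)[c:3]1[n:8][s:4][c:7](=O)[o:6]1>>CCC(=O)C(C)(C)[C:3]#[N+:8][S-:4].O=[C:7]=[O:6]` and `CC(C)(C1CC1)[c:3]1[n:8][s:4][c:7](=O)[o:6]1>>CC(C)(C1CC1)[C:3]#[N+:8][S-:4].O=[C:7]=[O:6]`. One class holds both reactions shown: taken from left to right as drawn, either one is a loss of carbon dioxide from a 1,3,4-oxathiazol-2-one to a nitrile sulfide.

Single change between the two: the propanoyl member has a propanoyl group where the cyclopropyl member has a cyclopropyl ring. Left-hand side in both members: one molecule, a five-membered ring running C3, N8, S4, C7, O6 and closing back on C3, with a carbonyl oxygen outside the ring on C7. Right-hand side in both: two molecules. One is the nitrile sulfide, the open chain C3, N8, S4, drawn with a triple bond C3-N8, a formal plus charge on N8 and a formal minus charge on S4. The other is carbon dioxide, made up of C7, O6 and the carbonyl oxygen. Gone on the right: C3-O6 and S4-C7, the two ring bonds that break. No new pair of atoms is bonded on the right. What the right-hand side has and the left-hand side lacks is the triple bond C3-N8 and the double bond C7-O6, both between atoms already joined in the ring. Now the changed group. On the left it stands on the carbon attached to C3, outside the ring, with that one carbon between the group and C3. On the right it keeps that place in the nitrile sulfide, and the carbon dioxide carries none of it.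

One definition serves both members: right-hand side less left-hand side, taken between the separate, relaxed molecules of the two sides; what is compared throughout is the electronic reaction energy at B3LYP-D3(BJ)/def2-SVP; the structures of reactants and products were optimised once, in the gas phase, and both media use them; reaction energies are ranked with their signs, the more negative being the lower, and not ranked at 1.0 kcal/mol or less apart. In the gas phase the propanoyl member shows a reaction energy of 16.4 kcal/mol, the cyclopropyl member one of 14.8 kcal/mol, so that the cyclopropyl member lies 1.6 kcal/mol lower. For the reaction energy in a conductor-like polarizable continuum model of toluene the calculation returns 14.9 kcal/mol for the propanoyl member and 13.2 kcal/mol for the cyclopropyl member; the two differ by 1.7 kcal/mol, with the cyclopropyl member the lower. The cyclopropyl member's reaction energy less the propanoyl member's equals the energy of an exchange on paper, in which the cyclopropyl member's reaction runs forwards and the propanoyl member's backwards. The propanoyl member's reaction energy shifts by -1.5 kcal/mol between the gas phase and the conductor-like model of toluene; the cyclopropyl member's shifts by -1.6 kcal/mol; the difference was -1.6 kcal/mol and becomes -1.7 kcal/mol: a change of 0.1 kcal/mol. From 157 reactions of this class 189 pairs were formed and counted: a pair's difference changes by a median of 0.2 kcal/mol, against 1.2 kcal/mol for a reaction energy alone, both as sizes; in eight pairs out of ten the change is 0.4 kcal/mol or less; for the 50 pairs that can be ranked in the gas phase, the ranking in the conductor-like model of toluene is the same in 37, reversed in none and too close to call in 13; this pair is part of that count. On a further pair from this class, estimate the difference in the conductor-like model of toluene by the one in the gas phase; eight times out of ten the two lie within 0.4 kcal/mol; in 37 of the 50 ranked pairs the lower member stays the same; for a single reaction energy the median shift is 1.2 kcal/mol, two times the difference's 0.2 kcal/mol or more; whether the continuum model is right in itself, these counts do not say. In this pair the difference changes by 0.1 kcal/mol, within the rule's 0.4 kcal/mol; in the gas phase as in the conductor-like model of toluene, the lower reaction energy belongs to the cyclopropyl member.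

How often such an estimate holds was counted on some computed cases of the class; for further cases it may hold less often.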